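`N#C[C:7]#[N+:4][O-:2].CC(=O)/[CH:9]=[CH:8]/C(F)(F)F>>CC(=O)[C@H:9]1[O:2][N:4]=[C:7](C#N)[C@@H:8]1C(F)(F)F`

`N#C[C:7]#[N+:4][O-:2].CC(=O)/[CH:9]=[CH:8]/Cl>>CC(=O)[C@H:9]1[O:2][N:4]=[C:7](C#N)[C@@H:8]1Cl`

As drawn, from left to right, either reaction is a 1,3-dipolar cycloaddition of a nitrile oxide to an alkene.

Both the trifluoromethyl member and the chloro member use the same nitrile oxide and the same acetyl-bearing alkene frame. The nitrile oxide is a small molecule: a cyano group on C7, C7 triple-bonded to N4, and N4 joined to O2, with a formal plus charge on N4 and a formal minus charge on O2. The alkene partner in each case is an enone: an acetyl group on C9, and C9 double-bonded to C8. In both members two bonds form, C7-C8 and O2-C9: the carbon end of the nitrile oxide joins C8 and its oxygen end joins C9. No bond breaks as drawn; C8-C9 drops to a single bond, and C7-N4 drops from a triple bond to a double bond. The one change between the members is the group on C8: a trifluoromethyl group in the trifluoromethyl member, a chlorine atom in the chloro member. That group sits directly on C8, an atom that takes on one of the new bonds; the acetyl group sits on C9, the atom taking the other. Each product is an isoxazoline, a five-membered ring of O2, N4, C7, C8 and C9, with the formal charges gone. The ring carries the cyano group on C7, the varied group on C8 and the acetyl group on C9.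

Either member's barrier starts from the separated molecules; a gap is called only where it is larger than 1.0 kcal/mol; one set of geometries, from the gas phase, serves both media; the barriers are told in electronic energy, all of them at B3LYP-D3(BJ)/def2-SVP.

The trifluoromethyl member's barrier stands at 6.9 kcal/mol and the chloro member's at 9.8 kcal/mol in the gas phase; the gap is 2.9 kcal/mol, and the lower barrier is the trifluoromethyl member's.

In a conductor-like polarizable continuum model of toluene one finds a barrier of 7.7 kcal/mol for the trifluoromethyl member and of 10.6 kcal/mol for the chloro member, a gap of 2.9 kcal/mol with the trifluoromethyl member as the lower.

The change from the gas phase to the conductor-like model of toluene moves the trifluoromethyl member's barrier by +0.8 kcal/mol and the chloro member's by +0.8 kcal/mol: taken as the chloro member's barrier less the trifluoromethyl member's, the gap is +2.9 kcal/mol before the change and after, no move to the tenth.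

Over 781 counted pairs, made of 884 reactions of this class, the sizes of the moves have these medians: 0.9 kcal/mol for a barrier, 0.2 kcal/mol for a gap; for eight of ten gaps the move is 0.4 kcal/mol or less; 445 of the pairs have a gap that is called in the gas phase: in the conductor-like model of toluene the order is kept in 420 of these, turned round in none and too close to call in 25; this pair is among those counted.

With a further pair of the class in view, the gap in the gas phase stands for the gap in the conductor-like model of toluene, give or take 0.4 kcal/mol in eight cases of ten; the barriers themselves move at least twice as far: 0.9 kcal/mol in the median against 0.2 kcal/mol; none of these numbers says how accurate the continuum model is.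

Worked on this pair: a move of 0.0 kcal/mol, within the 0.4 kcal/mol that eight of ten keep; the trifluoromethyl member has the lower barrier in the gas phase and in the conductor-like model of toluene alike: the order holds.

How often such an estimate holds was counted on some computed cases of the class; for further cases it may hold less often.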